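The question is which bonds change in the step `n1(c(c2c(cc1)ccc(n2)-c1cn(-c2c[c:4]c(OC[CH:1]=[CH2:8])c(F)c2)nn1)=O)C>>c1[c:4]2[CH2:8][CH:1]COc2c(cc1-n1nnc(c1)-c1nc2c(cc1)ccn(C)c2=O)F`, and how high its barrier is. As drawn, C4 is a ring carbon with no substituent and carries the unpaired electron. One ring neighbour of C4 bears the oxygen of the allyloxy group, and that oxygen-bearing carbon has the fluorine-bearing carbon as its other ring neighbour. The second ring neighbour of C4 bears hydrogen, and next to it stands the ring carbon with the triazole, which carries the fused bicyclic ring system. On the oxygen sits a methylene group, and this bears C1, which is double-bonded to the terminal carbon C8. Which bonds must change? C8-C4 forms, and C8-C1 falls to a single bond. In the product, C1 carries the unpaired electron and lies in the new ring. What happens here is a closure of a six-membered ring by an aryl radical at an allyl group. How long are the forming bond and the double bond at the transition state? The computation yields C8-C4 measuring 2.32 Å at the saddle point, beside C8-C1 of length 1.34 Å in the transition structure. The double bond appears with C8-C1 measuring 1.32 Å at the start of the path, and the single bond with C8-C1 of length 1.48 Å at the product end. The new bond stands with a C8-C4 length of 1.51 Å at the path's end. How high does the barrier lie, and what is the energy balance of the step? For the energies, numbers mean gas-phase electronic energy, counted from the minimum on the reactant side. OrbMol v2 (a neural network potential) yielded energies and geometries. This step has a 6.6 kcal/mol barrier. Its balance is a -39.5 kcal/mol reaction energy between the path's two minima. The path began from one starting conformer. The potential imitates ωB97M-V with def2-TZVPD.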